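Student: How high is the barrier when `CCC(C)NCN` splits off ethane in a single step, and what does the saddle point look like?

Let me begin with what a forecaster could see before any number was at hand, and what it could see nothing of. It had the drawn structures, the list of bonds that change, the level and the medium. It had no energy, no length and no bond order from the calculation. The labelled reaction is `C[CH2:4][CH:1](C)[NH:7][CH2:2]N>>C[CH-:1]/[NH+:7]=[CH:2]\N.C[CH3:4]`. Read off the drawing: C1 carries a methyl group, the ethyl carbon C4 and the nitrogen N7. N7 is also joined to C2, and C2 carries an amino group and the hydrogen H2. In the step C1-C4 breaks, C2-H2 breaks and C4-H2 forms. The pieces that leave are ethane, `C[CH3:4]`, and a fragment drawn with a negative formal charge on C1 and a positive one on N7, `C[CH-:1]/[NH+:7]=[CH:2]\N`. The reacting atoms C4, C1, N7, C2 and H2 close a ring of five atoms at the transition state.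

From this the forecaster reasoned that a ring of five would be cramped for handing over a hydrogen, and that this should push the barrier up. It reasoned further that the organic product would carry separated charges in the gas phase, with only the amino group on C2 expected to steady it. The forecaster argued that cutting a single bond between two saturated carbons should be costly, and that nothing in the reactant would prepare the bonds for it. The forecaster concluded that the barrier should be very high. The forecaster thought that the products would lie well above the reactant, so the saddle point was expected to look like them. It should then show C1-C4 stretched beyond an ordinary single bond, and C2-H2 was expected to be considerably lengthened, with H2 expected to be partly attached to C4.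

Now to the calculation, starting with geometry. The carbon-carbon bond starts as C1-C4 at 1.55 Å at the reactant end of the path, and the optimised saddle point has C1-C4 at 2.60 Å at the transition state. For this distance, the forecast of 2.20 Å for C1-C4 is 0.40 Å shorter than the calculated value. The bond that gives up the hydrogen starts as C2-H2 at 1.11 Å at the reactant end of the path, and at the top of the path we find C2-H2 at 1.32 Å at the transition state. The forecast of 1.45 Å for C2-H2 is 0.13 Å longer than the calculated value and counts as a hit. The new bond to the ethyl carbon appears there as C4-H2 at 1.49 Å, on its way to C4-H2 at 1.10 Å at the product end of the path.

Lengths alone do not tell how much bonding is left, and for that we turn to bond orders; the bond orders are of Wiberg's kind, in the IAO basis and the charges are IAO charges, at B3LYP-D3(BJ)/def2-SVP. The computed values are C1-C4 with a bond order of 0.32 at the transition state, C2-H2 with a bond order of 0.54 and C4-H2 with a bond order of 0.41. Put as progress, C1-C4 has made 68% of its change in bond order, while C2-H2 has made 42% of its change in bond order and C4-H2 has made 43% of its change in bond order. Between the two breaking bonds, at the transition state, C1-C4 is further along than C2-H2. As for the course of the path, the path runs in one stage, and the analysis assigns a synchronicity of 0.84 at the transition state. Over the whole set, on average the three forming and breaking bonds stand at 51% of their change in bond order at the transition state. On the place of the saddle point along the path, the blind forecast that the transition state would be late does not hold: the saddle point is central.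

What remains is your question about the height. A word on convention: barriers are counted from the minimum at the reactant end of the path; unless something else is named they are given in electronic energy, in the gas phase, at ωB97M-V/def2-TZVP//B3LYP-D3(BJ)/def2-SVP. The two ends of the path are separated by a reaction energy in electronic energy between the minima at the two ends of the path at ωB97M-V/def2-TZVP//B3LYP-D3(BJ)/def2-SVP in the gas phase that comes to 50.2 kcal/mol. The geometry level itself yields a barrier in electronic energy above the minimum at the reactant end of the path at B3LYP-D3(BJ)/def2-SVP in the gas phase that comes to 74.9 kcal/mol. A second functional on the same structures yields a barrier in electronic energy above the minimum at the reactant end of the path at M06-2X/def2-TZVP//B3LYP-D3(BJ)/def2-SVP in the gas phase that comes to 82.6 kcal/mol. The reference value for this step is a barrier in electronic energy above the minimum at the reactant end of the path at ωB97M-V/def2-TZVP//B3LYP-D3(BJ)/def2-SVP in the gas phase that comes to 83.1 kcal/mol. Regarding that height, the blind forecast of 68.0 kcal/mol for the barrier in electronic energy above the minimum at the reactant end of the path at ωB97M-V/def2-TZVP//B3LYP-D3(BJ)/def2-SVP in the gas phase lies 15.1 kcal/mol under the calculated value.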